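`[CH:7]#[N+:1][CH2-:2].C1CC[C:8](=[O:9])C1>>C1CC[C:8]2(C1)[CH:7]=[N:1][CH2:2][O:9]2`

`CC[C:7]#[N+:1][CH2-:2].C1CC[C:8](=[O:9])C1>>CC[C:7]1=[N:1][CH2:2][O:9][C:8]12CCCC2`

Taken from left to right as drawn, the one reaction is a 1,3-dipolar cycloaddition of a nitrile ylide to a carbonyl group and so is the other.

The single change between the two structures is the group on C7: a hydrogen atom in the hydrogen member, an ethyl group in the ethyl member. The left-hand side of each reaction holds two separate molecules: a nitrile ylide, with its chain of atoms C7, N1 and C2, and cyclopentanone, whose carbonyl group consists of C8 and O9. The right-hand side holds one molecule, built from two five-membered rings that share a single carbon atom. That shared atom is C8, and the ring gained in the reaction runs through C7, N1, C2, O9 and C8. In both members the right-hand side has two bonds that the left-hand side lacks, C7-C8 and C2-O9. No connection between two atoms is gone, while C8-O9 drops to a single bond and C7-N1 drops from a triple to a double bond. On both sides of each reaction, the varied group sits directly on C7, an atom whose bonds change. In the ethyl member, the methylene carbon of the group is bonded to C7, and its methyl carbon lies one bond beyond that.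

Structures are not part of the comparison: reactants and products are the gas-phase ones in both media; what is compared throughout is the electronic reaction energy at B3LYP-D3(BJ)/def2-SVP; a reaction energy is, for both members, the difference between the separate, relaxed molecules of the two sides, left-hand side subtracted from right-hand side; lower means more negative or less positive, and a lower member is named only where the two differ by more than 1.0 kcal/mol. In the gas phase, -50.4 kcal/mol is computed as the reaction energy of the hydrogen member, -52.3 kcal/mol as that of the ethyl member; the difference comes to 1.9 kcal/mol, and the lower value belongs to the ethyl member. In a conductor-like polarizable continuum model of acetonitrile the reaction energy of the hydrogen member is -47.4 kcal/mol and that of the ethyl member -49.4 kcal/mol; the two differ by 2.0 kcal/mol, with the ethyl member the lower. On paper, the ethyl member's reaction forwards and the hydrogen member's backwards add up to an exchange, whose energy is the ethyl member's reaction energy less the hydrogen member's. The step from the gas phase to the conductor-like model of acetonitrile changes the reaction energy of the hydrogen member by +3.0 kcal/mol and that of the ethyl member by +2.9 kcal/mol: the difference goes from -1.9 kcal/mol to -2.0 kcal/mol, a change of 0.1 kcal/mol. The count for this class covers 35 pairs built from 33 reactions: a pair's difference changes by a median of 0.3 kcal/mol, against 2.2 kcal/mol for a reaction energy alone, both as sizes; in eight pairs out of ten the change is 0.6 kcal/mol or less; 25 pairs can be ranked in the gas phase, and in the conductor-like model of acetonitrile the ranking is unchanged in 23, reversed in none and lost, as too close, in 2; this pair is part of that count. On a further pair from this class, the difference in the conductor-like model of acetonitrile can be put equal to the one in the gas phase, a rule that is off by 0.6 kcal/mol or less eight times out of ten; in 23 of the 25 ranked pairs the lower member stays the same; for a single reaction energy the median shift is 2.2 kcal/mol, two times the difference's 0.3 kcal/mol or more; what is measured is the change of medium, not the error of the continuum model. Carried over unchanged, this pair's difference would be off by 0.1 kcal/mol, within the 0.6 kcal/mol allowed; the ranking is the same both times: the ethyl member lies lower in the gas phase and in the conductor-like model of acetonitrile.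

How often such an estimate holds was counted on some computed cases of the class; for further cases it may hold less often.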